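Start with the bonds that have to be made and broken, and read them off the reaction as drawn: `C[C:6]#[N+:2][S-:4].C1CC[C:7](=[O:5])C1>>C[C:6]1=[N:2][S:4][C:7]2(CCCC2)[O:5]1`. As drawn, from left to right, this step is a 1,3-dipolar cycloaddition of a nitrile sulfide to a carbonyl group.

Which bonds have to be made? Two: C6-O5 forms, and S4-C7 forms. And which are broken? None outright, as drawn: every pair of atoms bonded at the start stays bonded at the end. Two bonds give up order instead. C6-N2 is a triple bond in the nitrile sulfide and a double bond in the product, and O5-C7 drops to a single bond.

What does each molecule bring? The nitrile sulfide `C[C:6]#[N+:2][S-:4]` is a short open chain: a methyl group on C6, then N2, then S4 at the terminus. It is drawn with a formal positive charge on N2 and a formal negative charge on S4. S4 bears nothing beyond N2, and C6 bears nothing beyond N2 and the methyl group. The partner `[O:5]=[C:7]1CCCC1` is cyclopentanone, a five-membered ring of carbon atoms. C7 is the carbonyl carbon, one of those ring atoms, with a ring methylene on either side, and O5 is bonded to C7 alone. No substituent sits on that ring.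

Which atom meets which? C6 takes O5, and S4 takes C7.

What is new in `C[C:6]1=[N:2][S:4][C:7]2(CCCC2)[O:5]1`? A five-membered ring of C6, N2, S4, C7 and O5, with the formal charges gone. C7 is now a spiro centre, shared by both rings, and bears S4 and O5. C6 bears the methyl group, O5 and its double bond to N2.

Both barriers are electronic energies in the gas phase, counted from the separated molecules, on geometries from B3LYP-D3(BJ)/def2-SVP. This step's barrier is 4.4 kcal/mol at B3LYP-D3(BJ)/def2-SVP and 7.7 kcal/mol at B3LYP-D3(BJ)/def2-TZVP: it moves by +3.3 kcal/mol. For that change the class's median is +3.3 kcal/mol over 42 steps computed alike; eight of ten lie between +2.3 kcal/mol and +4.1 kcal/mol; this step lies inside that span. The barrier at B3LYP-D3(BJ)/def2-SVP with the class's median added came within 1.0 kcal/mol of the barrier at B3LYP-D3(BJ)/def2-TZVP in eight of ten or more of these steps: allow for as much on a next step of the class. For this step the sum is 7.7 kcal/mol and the barrier at B3LYP-D3(BJ)/def2-TZVP 7.7 kcal/mol: 0.0 kcal/mol apart, within the allowance; without the median added the miss is 3.3 kcal/mol; this step is one of the 42 steps counted.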